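I start with what is drawn. The reactant is `C1NC12COC2`, with labels `C1NC12C[O:9][CH2:4]2`. A four-membered ring holds the oxygen O9. A three-membered ring with a nitrogen shares one carbon with it, a spiro centre. C4 is a methylene carbon of the four-membered ring. On one side it is bonded to O9, on the other to the spiro carbon. It carries H4a and H4b.

Now the products: `[C-:4]1=[O+:9]C[C@]12CN2` and `[H][H]`. Both hydrogens leave the same carbon. C4-H4a breaks. C4-H4b breaks. H4a-H4b forms. The three reacting atoms C4, H4a and H4b make a ring of three at the transition state. The drawing of the product puts a negative charge on C4, a positive charge on O9 and a double bond between them.

What would one expect from this alone? The forecaster reasoned that two carbon-hydrogen bonds are paid for with only one new bond between the hydrogens and a divalent carbon. It reasoned that the oxygen lone pair would give back only part of that loss. The product should therefore stand high above the reactant, and the barrier was expected to be costly. The forecaster inferred that a step of this kind would have a late transition state. The forecaster pictured one hydrogen leaving like a hydride toward the other, so C4-H4a would change before C4-H4b. The forecaster assumed that no intermediate would interrupt the path, so the bonds should change in one stage.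

Now I walk the path. Two conventions come in here. For the energies, what follows is electronic energy at B3LYP-D3(BJ)/def2-SVP in the gas phase wherever nothing else is named, with each barrier counted from the minimum at the reactant end of the path. For the bonds, bond orders are Wiberg bond orders in the IAO basis.

I go straight to the top of the profile and look at all three sides of the small ring. The calculation finds that at 39% of the stretch of the path in which the bonds change the electronic energy at B3LYP-D3(BJ)/def2-SVP in the gas phase is 85.2 kcal/mol above the minimum at the reactant end of the path, with H4a-H4b at 1.00 Å (bond order 0.34), C4-H4a at 1.84 Å (0.50), C4-H4b at 1.24 Å (0.61). Where is the saddle point? In the calculation, the transition state lies at 39% of the stretch of the path in which the bonds change. On its position: the blind forecast that the transition state would be late does not hold: judged by how far the bond changes have come, the transition state is early.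

How high is the climb? The calculation gives a barrier of 85.2 kcal/mol in electronic energy above the minimum at the reactant end of the path at B3LYP-D3(BJ)/def2-SVP in the gas phase. A single point on the same geometry gives a barrier of 89.6 kcal/mol in electronic energy above the minimum at the reactant end of the path at ωB97M-V/def2-TZVP//B3LYP-D3(BJ)/def2-SVP in the gas phase. On the height: the blind forecast of 86.0 kcal/mol for the barrier in electronic energy above the minimum at the reactant end of the path at B3LYP-D3(BJ)/def2-SVP in the gas phase came out 0.8 kcal/mol too high, which counts as a hit.

Next question: how do the three bonds share the work? I take each bond's midpoint. According to the calculation, C4-H4a reaches half of its change at 41% of the stretch of the path in which the bonds change. Then C4-H4b reaches half of its change at 47% of that stretch, and H4a-H4b reaches half of its change at 47% of that stretch. On the sequence: the blind forecast that C4-H4a would change before C4-H4b along the path has the numbers leaning in its favour: they put C4-H4a ahead, though not by enough on every measure for a firm call.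

Now I move to the product end and look at how the dihydrogen stands relative to C4. The calculation finds that at 97% of the stretch of the path in which the bonds change the electronic energy at B3LYP-D3(BJ)/def2-SVP in the gas phase is 73.5 kcal/mol above the minimum at the reactant end of the path, with H4a-H4b at 0.77 Å (bond order 0.92), C4-H4a at 2.64 Å (0.06), C4-H4b at 2.02 Å (0.07).

One thing remains, the shape of the path as a whole: the blind forecast that the path would run in one stage holds: along the path the bonds change in one stage.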